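Let us put the step on the board: `C[C:8](=[O:7])[C@@H:3](CC#N)[Si:6](C)(C)C>>C/[C:8]([O:7][Si:6](C)(C)C)=[CH:3]/CC#N`. Si6-O7 forms and Si6-C3 breaks. The trimethylsilyl group starts on C3 and ends on O7. C3-C8 rises to a double bond and C8-O7 drops to a single bond. C3 carries the cyano-bearing chain on both sides of the arrow, and C8 keeps its methyl group.

The step drawn here, read from left to right, is a 1,3-shift of a silyl group from carbon to oxygen.

There is one saddle point between these two structures, and several numbers can go by the name of its barrier. How high does it stand in bare electronic energy? Where does it stand once we include zero-point energy, and then in enthalpy and in free energy? What do the treatment of soft vibrations and the standard state do to the free energy? And what do other levels make of the same geometries?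

Let us fix our convention. What follows is electronic energy at ωB97M-V/def2-TZVP on geometries from B3LYP-D3(BJ)/def2-SVP in the gas phase wherever nothing else is named, with each barrier counted from the reactant at its lowest located minimum.

We begin with the bare electronic energy, where the calculation finds a 35.1 kcal/mol barrier in electronic energy above the reactant at its lowest located minimum at ωB97M-V/def2-TZVP//B3LYP-D3(BJ)/def2-SVP in the gas phase. Zero-point energy comes next, and with it we have a 33.9 kcal/mol barrier in electronic energy with zero-point energy above the reactant at its lowest located minimum at ωB97M-V/def2-TZVP//B3LYP-D3(BJ)/def2-SVP in the gas phase. For enthalpy we write down a 33.8 kcal/mol barrier in enthalpy above the reactant at its lowest located minimum at ωB97M-V/def2-TZVP//B3LYP-D3(BJ)/def2-SVP in the gas phase. Harmonic free energy brings a 33.6 kcal/mol barrier in free energy (harmonic, 1 atm) above the reactant at its lowest located minimum at ωB97M-V/def2-TZVP//B3LYP-D3(BJ)/def2-SVP in the gas phase. Seen from the level of the geometries, going from electronic energy to free energy (harmonic, 1 atm) at B3LYP-D3(BJ)/def2-SVP in the gas phase lowers the barrier, counted from the reactant at its lowest located minimum, by 1.5 kcal/mol.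

Now the soft vibrations. The treatment of low modes after Grimme gives each vibration an entropy between that of a harmonic oscillator and that of a free rotor, nearer the rotor the softer the vibration, while zero-point energy and enthalpy stay harmonic. This treatment brings a 33.9 kcal/mol barrier in free energy (low modes after Grimme, 1 atm) above the reactant at its lowest located minimum at ωB97M-V/def2-TZVP//B3LYP-D3(BJ)/def2-SVP in the gas phase. Seen again from the level of the geometries, going from electronic energy to free energy (low modes after Grimme, 1 atm) at B3LYP-D3(BJ)/def2-SVP in the gas phase lowers the barrier, counted from the reactant at its lowest located minimum, by 1.2 kcal/mol.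

The standard state is the remaining choice on our list. With it we write a 33.6 kcal/mol barrier in free energy (harmonic, 1 M) above the reactant at its lowest located minimum at ωB97M-V/def2-TZVP//B3LYP-D3(BJ)/def2-SVP in the gas phase, and beside that a 33.9 kcal/mol barrier in free energy (low modes after Grimme, 1 M) above the reactant at its lowest located minimum at ωB97M-V/def2-TZVP//B3LYP-D3(BJ)/def2-SVP in the gas phase.

We now hold the structures still and change the level. On the geometries optimised at B3LYP-D3(BJ)/def2-SVP, the saddle point's and those of the minima on both sides, the barrier in electronic energy above the reactant at its lowest located minimum in the gas phase comes to 38.7 kcal/mol at B3LYP-D3(BJ)/def2-SVP, 37.0 kcal/mol at B3LYP-D3(BJ)/def2-TZVP, 38.5 kcal/mol at ωB97X-D/def2-TZVP and 35.1 kcal/mol at ωB97M-V/def2-TZVP. Taking the levels one at a time, set against B3LYP-D3(BJ)/def2-SVP, B3LYP-D3(BJ)/def2-TZVP//B3LYP-D3(BJ)/def2-SVP lowers the barrier, counted from the reactant at its lowest located minimum, by 1.7 kcal/mol, both in electronic energy in the gas phase. Beside that entry on the board, set against B3LYP-D3(BJ)/def2-SVP, ωB97X-D/def2-TZVP//B3LYP-D3(BJ)/def2-SVP moves the barrier, counted from the reactant at its lowest located minimum, by 0.2 kcal/mol, which counts as about the same, both in electronic energy in the gas phase.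

Where does the step lead?

The step shows a -10.8 kcal/mol reaction energy in electronic energy between the minima at the two ends of the path at ωB97M-V/def2-TZVP//B3LYP-D3(BJ)/def2-SVP in the gas phase.

The calculation gives a -8.8 kcal/mol reaction energy in electronic energy between the minima at the two ends of the path at B3LYP-D3(BJ)/def2-SVP in the gas phase.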